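Trimethylsilyl member: `C[Si](C)(C)[N:7]=[N+:2]=[N-:6].N#C[C:1]#[C:4]C#N>>C[Si](C)(C)[n:7]1[n:2][n:6][c:4](C#N)[c:1]1C#N`. 4-fluorophenyl member: `Fc1ccc([N:7]=[N+:2]=[N-:6])cc1.N#C[C:1]#[C:4]C#N>>N#C[c:1]1[n:7](-c2ccc(F)cc2)[n:2][n:6][c:4]1C#N`. The pair shown is made of two reactions of a single class: each time, from left to right as drawn, a 1,3-dipolar cycloaddition of an azide to an alkyne.

Single change between the two drawings: the group on N7, a trimethylsilyl group in the trimethylsilyl member, a 4-fluorophenyl group in the 4-fluorophenyl member. Left-hand side, both members: two separate molecules, the azide with its nitrogen chain N7, N2, N6, and the alkyne, whose triple bond joins C1 and C4 and which has a cyano group on each of those carbons. Right-hand side, both members: one molecule, a five-membered ring running N7, N2, N6, C4, C1 and back to N7. Two bonds are new there, N7-C1 and N6-C4, each joining an end of the azide chain to an alkyne carbon. No bond breaks outright. C1-C4, a triple bond on the left, is a ring bond on the right. N2-N6, drawn double on the left, is a ring bond too, and the formal charges on N2 and N6 are gone. Now the group. In both members it is attached directly to N7, one of the atoms whose bonds change: on the left N7 is the chain end that carries it, on the right N7 is a ring atom carrying it, with C1 as a new neighbour. In the trimethylsilyl member the atom on N7 is silicon; in the 4-fluorophenyl member it is a phenyl carbon, and the fluorine stands across that phenyl ring from it.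

Lower means further towards the negative; at 1.0 kcal/mol or less apart, two reaction energies are too close to call; the four numbers rest on the structures optimised at B3LYP-D3(BJ)/def2-SVP; gas phase and electronic energy are common to the four reaction energies; one definition serves both members: right-hand side less left-hand side, taken between the separate, relaxed molecules of the two sides. Taken at B3LYP-D3(BJ)/def2-SVP, the reaction energy is -65.4 kcal/mol in the trimethylsilyl member's case and -65.4 kcal/mol in the 4-fluorophenyl member's: to the tenth the two values agree, too close to call. At B3LYP-D3(BJ)/def2-TZVP, -58.7 kcal/mol is computed as the reaction energy of the trimethylsilyl member, -59.8 kcal/mol as that of the 4-fluorophenyl member: the 4-fluorophenyl member is lower in reaction energy by 1.1 kcal/mol. Subtracting the trimethylsilyl member's reaction energy from the 4-fluorophenyl member's gives the energy of a formal exchange: the 4-fluorophenyl member's reaction forwards, the trimethylsilyl member's backwards. Putting B3LYP-D3(BJ)/def2-TZVP in place of B3LYP-D3(BJ)/def2-SVP shifts the trimethylsilyl member's reaction energy by +6.7 kcal/mol and the 4-fluorophenyl member's by +5.6 kcal/mol; that takes the difference from 0.0 kcal/mol to -1.1 kcal/mol: a change of 1.1 kcal/mol. For this class the count runs over 697 pairs, which draw on 504 reactions: signs aside, the median is 8.3 kcal/mol for a reaction energy's shift and 0.5 kcal/mol for a difference's change, and 0.9 kcal/mol bounds the change in eight pairs out of ten; a lower member can be named at B3LYP-D3(BJ)/def2-SVP in 438 pairs: at B3LYP-D3(BJ)/def2-TZVP the same member is lower in 390, the other in none, and the call is too close in 48; this pair is one of the pairs counted for the class. If a further pair from the class is to be judged, the difference at B3LYP-D3(BJ)/def2-TZVP can be put equal to the one at B3LYP-D3(BJ)/def2-SVP, a rule that is off by 0.9 kcal/mol or less eight times out of ten; the ranking is kept in 390 of 438 ranked pairs; for a single reaction energy the median shift is 8.3 kcal/mol: at least twice a difference's 0.5 kcal/mol; what is measured is the change of level, not the error of either level. In this pair the difference changes by 1.1 kcal/mol, outside the rule's 0.9 kcal/mol; and a ranking is possible at B3LYP-D3(BJ)/def2-TZVP (the 4-fluorophenyl member lower) but not at B3LYP-D3(BJ)/def2-SVP.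

How often such an estimate holds was counted on some computed cases of the class; for further cases it may hold less often.

The reaction energies are better taken from ωB97M-V/def2-TZVP, which on the same geometries gives -70.5 kcal/mol for the trimethylsilyl member and -71.5 kcal/mol for the 4-fluorophenyl member.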